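In the reaction as drawn, `COC(=O)C[C:3]#[N+:1][S-:8].N#CC[CH:7]=[CH2:4]>>COC(=O)C[C:3]1=[N:1][S:8][CH2:4][C@@H:7]1CC#N`, C3 carries a methylene group bearing a methyl ester, C7 carries one hydrogen and a methylene group bearing a cyano group, and C4 is the methylene end of the alkene. As drawn, from left to right, this step is a 1,3-dipolar cycloaddition of a nitrile sulfide to an alkene. The left side holds two molecules. The nitrile sulfide `COC(=O)C[C:3]#[N+:1][S-:8]` has a triple bond between C3 and N1, with a formal positive charge on N1 and a formal negative charge on S8, the terminal atom bonded to N1. The alkene `[CH2:4]=[CH:7]CC#N` has its double bond between C7 and C4. The right side holds one molecule, `COC(=O)C[C:3]1=[N:1][S:8][CH2:4][C@@H:7]1CC#N`, with a five-membered ring made of C3, N1, S8, C4 and C7 and with no formal charges. The new bonds are C3-C7 and S8-C4. C3-N1 is drawn as a triple bond on the left and as a double bond on the right, and C7-C4 drops to a single bond. C7 is a stereocentre in the product, drawn with one configuration. The geometries come from B3LYP-D3(BJ)/def2-SVP and stay the same at both levels; by reaction energy is meant the difference between the separate, relaxed molecules of the two sides; electronic energies in the gas phase are used throughout. This step's reaction energy is -48.6 kcal/mol at B3LYP-D3(BJ)/def2-SVP and -45.0 kcal/mol at B3LYP-D3(BJ)/def2-TZVP: a shift of +3.6 kcal/mol. Over 792 counted steps of this class, the median shift is +3.6 kcal/mol and eight of ten fall between +2.7 kcal/mol and +4.7 kcal/mol; this step is among those counted and lies inside that span. For a further step in this class, the estimate of the reaction energy at B3LYP-D3(BJ)/def2-TZVP is the value at B3LYP-D3(BJ)/def2-SVP plus 3.6 kcal/mol, allowing 1.1 kcal/mol, that span's farthest reach from its median; that margin is on the change of level alone. On this step -48.6 kcal/mol plus 3.6 kcal/mol gives -45.0 kcal/mol, which is the value computed at B3LYP-D3(BJ)/def2-TZVP to the tenth. On the same geometries the more reliable ωB97M-V/def2-TZVP gives this step a reaction energy of -55.2 kcal/mol.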